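Start with what is on the reacting atoms, as drawn in `c1ccc(C[S@@:9]([CH2:1][CH:8]=[CH2:3])=[O:6])cc1>>c1ccc(C[S:9][O:6][CH2:3][CH:8]=[CH2:1])cc1`. The reactant is allyl benzyl sulfoxide. S9 is the sulfoxide sulfur, drawn as a stereocentre, and it bears three groups: the benzyl group, the oxygen O6 and C1, the methylene end of the allyl chain. C1 is joined to C8, an alkene carbon with one hydrogen, and C8 is double-bonded to C3, a terminal methylene with two hydrogens and no other substituent. The phenyl ring is attached to S9 through the benzylic methylene and has no substituents of its own. Both sides are drawn neutral, with no formal charges.

As drawn, from left to right, this step is a [2,3]-sigmatropic rearrangement of an allylic sulfoxide or selenoxide (the Mislow-Evans type).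

Five atoms react: S9, O6, C3, C8 and C1. The benzyl group is untouched and no hydrogen moves. The new bond C3-O6 forms, joining the oxygen to the terminal alkene carbon. C1-S9 breaks, so the allyl chain comes away from sulfur at the carbon that held it. C8-C1 rises to a double bond and C3-C8 drops to a single bond, so the alkene shifts one position along the chain. S9-O6 drops to a single bond. At the saddle point the reacting atoms form a ring of five atoms, in the sequence S9, O6, C3, C8, C1.

The product is a sulfenate ester: O6 now bridges S9 and C3, S9 bears the benzyl group and O6 and is drawn with no stereocentre, C3 is an oxygen-bearing methylene, and C1 is the new terminal alkene methylene.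

On geometries from B3LYP-D3(BJ)/def2-SVP throughout: electronic energies in the gas phase, with barriers from the reactant at its lowest located minimum. This step's barrier reads 14.5 kcal/mol at B3LYP/def2-SVP and 15.0 kcal/mol at B3LYP-D3(BJ)/def2-SVP, a move by +0.5 kcal/mol. Of its class 99 steps are computed alike: for them that move has a median of -0.8 kcal/mol, and eight of ten lie between -1.5 kcal/mol and +0.1 kcal/mol: this step lies over the upper end of that span. Add the class's median to a barrier at B3LYP/def2-SVP: in eight of ten or more of these steps the sum lay within 0.9 kcal/mol of the barrier at B3LYP-D3(BJ)/def2-SVP; on a next step of the class allow for as much. For this step the sum did not come within the allowance: 13.7 kcal/mol, 1.3 kcal/mol from its barrier at B3LYP-D3(BJ)/def2-SVP; without the median added the miss is 0.5 kcal/mol; this step is one of the 99 steps counted. This step's barrier is better taken from ωB97M-V/def2-TZVP, which on the same geometries gives 27.1 kcal/mol.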